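Bonds to make and break in `C[C:7](C)=[N+:6]=[N-:3].C[C:2](CO)=[CH2:5]>>C[C:7]1(C)[N:6]=[N:3][C@@:2](C)(CO)[CH2:5]1`: C7-C5 forms, N3-C2 forms, C7-N6 drops to a single bond, C5-C2 drops to a single bond. That is the whole list. Two new bonds appear, and the other two entries each give up a double bond and stay in place as single bonds.

Now the partners, one at a time. The diazo partner `C[C:7](C)=[N+:6]=[N-:3]` is a chain of three atoms: C7, N6, N3. C7 carries two methyl groups and is double-bonded to N6, and N6 is double-bonded to N3. As drawn, N6 has the formal plus charge and N3 the formal minus charge. The alkene `[CH2:5]=[C:2](C)CO` has C5 as its methylene end, with two hydrogens, and C2 as its inner carbon, which carries a methyl group and a hydroxymethyl group.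

Which end goes to which? Reading the labels: the carbon end of the chain, C7, joins the methylene end, C5, and the terminal nitrogen, N3, joins the substituted carbon, C2. Both ends of the chain are tied to the alkene, so a ring closes. Count it round in the product `C[C:7]1(C)[CH2:5][C@:2](C)(CO)[N:3]=[N:6]1`: C7, N6, N3, C2, C5, back to C7. That makes five ring atoms, three from the diazo partner and two from the alkene. N6 and N3 stay joined by a double bond as drawn, now inside the ring, and both formal charges are gone. C7 keeps its two methyl groups and is now a saturated ring carbon bonded to N6 and C5. C5 is the ring methylene between C7 and C2. C2 now has N3, C5, a methyl group and a hydroxymethyl group, four different neighbours, so it is a stereocentre, and the product is drawn with one configuration.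

Energies are electronic, at B3LYP-D3(BJ)/def2-SVP; the barrier is counted from the complex of the two partners; each number in a solvent rests on single points at the gas-phase geometries and is set against the gas phase; 0.5 kcal/mol or less counts as about the same. The calculation gives this step a barrier of 16.3 kcal/mol in the gas phase. The hydroxyl oxygen stands one carbon away from C2 in both the alkene and the product. In the conductor-like model acetonitrile leaves the barrier unchanged to the tenth of a kcal/mol and toluene leaves it unchanged to the tenth of a kcal/mol: both count as about the same as in the gas phase. In SMD acetonitrile lowers the barrier by 0.1 kcal/mol and toluene lowers it by 0.1 kcal/mol: both count as about the same as in the gas phase. Which of the two continuum models is used, the conductor-like one or SMD, moves the barrier by no more than 0.5 kcal/mol for either solvent. Charges are IAO charges. The labelled atoms are C7, N6 and N3 of the diazo partner and C2 and C5 of the alkene, and at them C7-C5 and N3-C2 form while C7-N6 and C5-C2 each drop to a single bond. Signs aside, the labelled atoms bear 0.13 e less charge at the transition state than at the reactant end of the path. Take 100 steps computed alike whose labelled atoms bear over 0.10 e less charge, signs aside, at the transition state: acetonitrile in the conductor-like model lowers the barrier in 31 of them, leaves it about the same in 36 and raises it in 33; this step is among the 36 with about the same barrier; in SMD acetonitrile leaves this step's barrier about the same.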